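Here is what greets us on the board: `N#C[C:8]1=[C:4](C#N)[C@H:7]2[CH2:10][CH2:3][C@@H:11]1[CH:1]=[C:5]2c1cc(F)cc(F)c1>>N#C[c:8]1[c:4](C#N)[cH:7][c:5](-c2cc(F)cc(F)c2)[cH:1][cH:11]1.[CH2:10]=[CH2:3]`. As drawn, from left to right, this step is a retro-Diels-Alder loss of an alkene from a bicyclooctadiene to an arene. The forecaster thought of the benzene ring waiting inside the left-hand structure. It reasoned that the gain of that ring would make the step strongly exothermic. From there it concluded that the transition state should lie on the reactant side of the path.

Let us read the drawing slowly, the way anyone at this board can. The bridge carbons C10 and C3 are two methylene groups joined to one another, and they leave as ethylene. Two bonds break, C7-C10 and C11-C3. The six carbons C8, C4, C7, C5, C1 and C11 stay behind as the new ring. C7 is joined to C4, which bears a cyano group, and to C5, which bears the difluorophenyl group. C11 is joined to C8, which bears the other cyano group, and to C1, a vinylic carbon with one hydrogen.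

The forecaster reasoned that the stretching bond at C7 would pass its developing radical or cationic character into both the cyano-bearing alkene and the aryl ring, but it was mistaken about the aryl ring, which sits on the middle carbon of the C7-C5-C1 allyl unit and cannot take up that character. It mistakenly expected C11 to have allylic and cyano conjugation without the aryl group, when C11 is in fact the bridgehead that gains conjugation with the aryl ring, through the C1-C5 double bond. The forecaster concluded that C7-C10 would be the longer bond at the transition state, and it expected C11-C3 to trail slightly. The forecaster reasoned that the cyano groups and the aryl conjugation would ease the barrier, but it argued that stretching two carbon-carbon bonds at once would keep the cost up. The forecaster concluded with one figure for the barrier and one for each of the two bonds, and it judged the transition state to be early.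

Now we turn to the calculation, and we start with the two bonds that must go. Its reactant structure has a C7-C10 distance of 1.57 Å at the reactant end of the path and a C11-C3 distance of 1.57 Å. Let us move along the path to the saddle point. At the bridgehead C7 the optimised structure has a C7-C10 distance of 2.10 Å at the transition state. The forecast of 2.27 Å for C7-C10 was 0.17 Å too long. At the bridgehead C11 we write down a C11-C3 distance of 2.13 Å. The forecast of 2.15 Å for C11-C3 was 0.02 Å too long, which counts as a hit.

Lengths are only part of what we want on the board, and for the rest we need a definition: by bond order is meant the Wiberg bond order in the IAO basis, by charge the IAO charge, at B3LYP-D3(BJ)/def2-SVP. The bond order of C7-C10 at the transition state, 0.47, and that of C11-C3, 0.45, are about the same. Around C7, the two ring bonds drawn single in the reactant carry a C7-C4 bond order of 1.18 at the transition state and a C7-C5 bond order of 1.17. Around C11, the corresponding pair carries a C8-C11 bond order of 1.18 and a C11-C1 bond order of 1.22. The two ring bonds drawn double in the reactant carry a C4-C8 bond order of 1.47 and a C1-C5 bond order of 1.59. The departing pair of carbons has a C3-C10 bond order of 1.44.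

Where does that put the saddle point on the path? C7-C10 has made 51% of its change in bond order, and C11-C3 has made 53% of its change in bond order. The two breaking bonds have made 52% of their change in bond order on average. The blind forecast that the transition state would be early does not hold: this is a central transition state. C11-C3 and C7-C10 are about equally far along at the transition state. Tracing the whole path on the board, along the path C11-C3 and C7-C10 change together, and along the path the bonds change in one stage.

That leaves the height of the climb, and we fix our terms before we write any energy down: the level is ωB97M-V/def2-TZVP//B3LYP-D3(BJ)/def2-SVP in the gas phase and the energies are given in electronic energy, unless something else is named; a barrier is counted from the reactant at its lowest located minimum. Two continuum media go on the board next. In the calculation, going from the gas phase to a conductor-like polarizable continuum model of acetonitrile at B3LYP-D3(BJ)/def2-SVP, in electronic energy, moves the barrier, counted from the reactant at its lowest located minimum, by 1.0 kcal/mol, which counts as about the same. Likewise, going from the gas phase to a conductor-like polarizable continuum model of toluene at B3LYP-D3(BJ)/def2-SVP, in electronic energy, moves the barrier, counted from the reactant at its lowest located minimum, by 0.5 kcal/mol, which counts as about the same. Now we run across the methods, and in the calculation, keeping the structures of the saddle point and of the minima on both sides as B3LYP-D3(BJ)/def2-SVP gave them, the barrier in electronic energy above the reactant at its lowest located minimum in the gas phase is 31.0 kcal/mol at B3LYP-D3(BJ)/def2-SVP, 32.0 kcal/mol at B3LYP/6-31G(d), 30.7 kcal/mol at B3LYP-D3(BJ)/6-31G(d), 39.8 kcal/mol at ωB97X-D/def2-SVP and 36.7 kcal/mol at ωB97M-V/def2-TZVP. The blind forecast of 32.0 kcal/mol for the barrier in electronic energy above the reactant at its lowest located minimum at ωB97M-V/def2-TZVP//B3LYP-D3(BJ)/def2-SVP in the gas phase was 4.7 kcal/mol too low.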